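Start with what hangs on the ring of `O=C1C[C@@](C2OCCO2)(C(F)(F)F)O1`. It is a four-membered ring with one oxygen in it and a carbonyl group as part of it. In the labelled drawing, `O=[C:4]1[CH2:5][C@@:1](C2OCCO2)(C(F)(F)F)[O:8]1`, C1 is the saturated ring carbon with no hydrogen on it. It carries the trifluoromethyl group and a dioxolane ring, joined through the carbon between that ring's two oxygens, and it is bonded to O8 and to C5. C5 is a methylene group between C1 and C4. C4 is the carbonyl carbon, bonded to C5 and to O8. The two groups stand on C1 alone, and C4 and C5 carry neither of them.

Both paths use the same ring atoms, C1, C4, C5 and O8, and they differ in which pair of ring bonds goes. In the loss of carbon dioxide, `O=[C:4]1[CH2:5][C@@:1](C2OCCO2)(C(F)(F)F)[O:8]1>>O=[C:4]=[O:8].FC(F)(F)[C:1](C1OCCO1)=[CH2:5]`, C5-C4 and C1-O8 break. C4 leaves with O8 and its carbonyl oxygen as `O=[C:4]=[O:8]`, while C1 and C5 end up in the alkene `[CH2:5]=[C:1](C1OCCO1)C(F)(F)F`, with both groups still on C1. In that path C5-C1 and O8-C4 rise to double bonds. In the loss of a ketene, `O=[C:4]1[CH2:5][C@:1](C2OCCO2)(C(F)(F)F)[O:8]1>>O=[C:4]=[CH2:5].FC(F)(F)[C:1](C1OCCO1)=[O:8]`, C5-C1 and O8-C4 break. C4 and C5 leave as `[CH2:5]=[C:4]=O`, and C1 keeps O8 as the carbonyl group of `[O:8]=[C:1](C1OCCO1)C(F)(F)F`. Here C5-C4 and C1-O8 rise to double bonds. The reactants drawn for the two paths are mirror images, but either enantiomer can take either path.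

From the structures alone, one would expect two things to weigh on these paths: the groups on C1 and the products. The forecaster reasoned that the groups on C1 would hurt both transition states in a similar way. It judged that the ketene would be a high-energy species and that its path would be close to thermoneutral or uphill. It reasoned that the carbon dioxide path would be strongly downhill and that this pull would lower its barrier. The forecaster expected that the loss of carbon dioxide path would have the lower barrier, and that the gap would be narrowed by the groups on C1.

The level is ωB97M-V/def2-TZVP//B3LYP-D3(BJ)/def2-SVP in the gas phase and the energies are given in electronic energy, unless something else is named; a barrier is counted from the reactant at its lowest located minimum. Take the order of the two paths: the blind forecast that the loss of carbon dioxide path would have the lower barrier holds: the barrier in electronic energy above the reactant at its lowest located minimum at ωB97M-V/def2-TZVP//B3LYP-D3(BJ)/def2-SVP in the gas phase on the loss of a ketene path, 54.3 kcal/mol, is higher than that on the loss of carbon dioxide path, 47.7 kcal/mol. The blind forecast of 6.0 kcal/mol for the gap by which the loss of carbon dioxide path would lie below the other, both barriers taken in electronic energy above the reactant at its lowest located minimum at ωB97M-V/def2-TZVP//B3LYP-D3(BJ)/def2-SVP in the gas phase, came out 0.6 kcal/mol too small, which counts as a hit.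

Now each path up to its transition state. By bond order is meant the Wiberg bond order in the IAO basis, by charge the IAO charge, at B3LYP-D3(BJ)/def2-SVP. On the carbon dioxide path the bonds to watch are the two that break. There C5-C4 has covered 46% of the way to its product bond order at the transition state of the loss of carbon dioxide path, and C1-O8 has covered 78% of the way to its product bond order. C1-O8 is further along than C5-C4 at the transition state of the loss of carbon dioxide path. The ketene path has its own pair of breaking bonds to watch. Here C5-C1 has covered 45% of the way to its product bond order at the transition state of the loss of a ketene path, and O8-C4 has covered 85% of the way to its product bond order. At the transition state of the loss of a ketene path, C5-C1 is less advanced than O8-C4. Over the pair, the transition state is late in both paths.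

With both saddle points in hand, the comparison comes back to their heights. The loss of carbon dioxide path is favoured over the loss of a ketene path, of the paths computed: the barrier in electronic energy above the reactant at its lowest located minimum at ωB97M-V/def2-TZVP//B3LYP-D3(BJ)/def2-SVP in the gas phase of the loss of carbon dioxide path lies 6.6 kcal/mol below that of the loss of a ketene path. For a second look at the same pair, the barrier in electronic energy above the reactant at its lowest located minimum at B3LYP-D3(BJ)/def2-SVP in the gas phase on the loss of carbon dioxide path, 41.9 kcal/mol, is lower than that on the loss of a ketene path, 53.7 kcal/mol. The two product sides can be set against each other as well: the reaction energy in electronic energy between the separate, relaxed molecules of the two sides at ωB97M-V/def2-TZVP//B3LYP-D3(BJ)/def2-SVP in the gas phase on the loss of a ketene path, 39.1 kcal/mol, is higher than that on the loss of carbon dioxide path, -7.3 kcal/mol.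

Then the ring atoms at the two transition states, one at a time. Start at C1, where both groups stand. The charge on C1 at the transition state of the loss of carbon dioxide path, 0.15 e, is more negative than that at the transition state of the loss of a ketene path, 0.26 e. The ring oxygen comes next: the charge on O8 at the transition state of the loss of carbon dioxide path, -0.51 e, is more positive than that at the transition state of the loss of a ketene path, -0.62 e. At the carbonyl carbon, the charge on C4 at the transition state of the loss of carbon dioxide path, 0.60 e, is more positive than that at the transition state of the loss of a ketene path, 0.57 e. The methylene carbon remains: the charge on C5 at the transition state of the loss of carbon dioxide path, -0.38 e, is more positive than that at the transition state of the loss of a ketene path, -0.43 e.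

Does the barrier go along with the charge on C5 here?

In this pair the lower barrier in electronic energy above the reactant at its lowest located minimum at ωB97M-V/def2-TZVP//B3LYP-D3(BJ)/def2-SVP in the gas phase goes with the less negative charge on C5 at the transition state.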